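Look at the two molecules on the board, `[CH:4]#[N+:8][CH2-:1]` and `C/[CH:6]=[CH:9]\C1CCCC1`. In the nitrogen compound, N8 stands between two carbons. C4 is triply bonded to N8 and carries one hydrogen, while C1 is a methylene end with the formal negative charge, next to the positive N8. In the alkene, C6 and C9 share a cis double bond. C6 bears a methyl group and C9 bears a cyclopentyl ring, and each of the two also carries one hydrogen.

What can you do with these? C1 and C4 are the two open ends of the nitrogen compound, C6 and C9 are the two ends of the double bond, and each end must find a partner. You have two ways to pair them. Path 2 joins C4 to C9 and C1 to C6: `[CH:4]#[N+:8][CH2-:1].C/[CH:6]=[CH:9]\C1CCCC1>>C[C@@H:6]1[CH2:1][N:8]=[CH:4][C@@H:9]1C1CCCC1`. Path 1 crosses the pairing and joins C4 to C6 and C1 to C9: `[CH:4]#[N+:8][CH2-:1].C/[CH:6]=[CH:9]\C1CCCC1>>C[C@@H:6]1[CH:4]=[N:8][CH2:1][C@@H:9]1C1CCCC1`. On each path the C6-C9 double bond drops to a single bond. Each product is a five-membered ring holding one nitrogen. In each product C4 is doubly bonded to N8. What differs between the two rings? On path 2 the methyl-bearing carbon is bonded to C1 and the ring-bearing carbon to C4, and on path 1 the reverse holds.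

What would you expect from the structures alone? The forecaster reasoned that electronics would give little to separate the two orientations. The forecaster thought that the bond from C1 would be the one most sensitive to the group on the alkene carbon it attacks. The forecaster judged that C4 would tolerate a substituted carbon well. A cyclopentyl ring on C9 should press on the incoming C1 harder than a methyl group on C6 would. The forecaster expected that path 2 would have the lower barrier.

Before the barriers come in, note that unless something else is named, an energy here is an electronic energy at ωB97M-V/def2-TZVP on geometries from B3LYP-D3(BJ)/def2-SVP in the gas phase and a barrier is counted from the separated molecules. The blind forecast that path 2 would have the lower barrier does not hold: the barrier in electronic energy above the separated molecules at ωB97M-V/def2-TZVP//B3LYP-D3(BJ)/def2-SVP in the gas phase on path 1, 10.1 kcal/mol, and that on path 2, 9.7 kcal/mol, are about the same.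

How do the two transition states look? To follow the forming bonds you need a measure, and by bond order is meant the Wiberg bond order in the IAO basis, at B3LYP-D3(BJ)/def2-SVP. Start with path 2. C4-C9 has made 25% of its change in bond order at the transition state of path 2, and C1-C6 has made 26% of its change in bond order. C1-C6 and C4-C9 are about equally far along at the transition state of path 2. Now take path 1, with its crossed pairing. C4-C6 has made 26% of its change in bond order at the transition state of path 1, and C1-C9 has made 25% of its change in bond order. C4-C6 and C1-C9 are about equally far along at the transition state of path 1.

Where do these two points stand on their paths? The transition state is early in both paths. And the two paths beside each other? The two paths are about the same in the mean share of their change in bond order that the two forming bonds have made and the synchronicity, all at the transition state.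

Now look at the other ends of the paths, the two finished rings. The reaction energy in electronic energy between the separate, relaxed molecules of the two sides at ωB97M-V/def2-TZVP//B3LYP-D3(BJ)/def2-SVP in the gas phase on path 1, -75.5 kcal/mol, and that on path 2, -75.3 kcal/mol, are about the same.

Back to the barriers: how far apart do they stand? The barrier in electronic energy above the separated molecules at ωB97M-V/def2-TZVP//B3LYP-D3(BJ)/def2-SVP in the gas phase of path 2 and that of path 1 lie 0.4 kcal/mol apart, which counts as about the same. What may you say of the two paths from that gap? Path 2 and path 1 lie too close to name a winner. One check remains for you to read for yourself: the barrier in electronic energy above the separated molecules at B3LYP-D3(BJ)/def2-SVP in the gas phase on path 1, 7.3 kcal/mol, and that on path 2, 7.1 kcal/mol, are about the same.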